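`CC(=O)/[CH:1]=[N+:4](/C)[O-:8].COC[N:6]=[CH2:2]>>COC[N:6]1[C@@H:1](C(C)=O)[N:4](C)[O:8][CH2:2]1`

`C=C/[CH:1]=[N+:4](/C)[O-:8].COC[N:6]=[CH2:2]>>C=C[C@H:1]1[N:4](C)[O:8][CH2:2][N:6]1COC`

Taken from left to right as drawn, the one reaction is a 1,3-dipolar cycloaddition of a nitrone to an imine and so is the other.

The acetyl member and the vinyl member differ in one group: the substituent on C1 is an acetyl group in the one and a vinyl group in the other. On the left-hand side of each reaction stand two molecules. One is the nitrone, with C1 doubly bonded to N4, a positive formal charge on N4, and a negative formal charge on O8, which is singly bonded to N4. The other is the imine, with N6 doubly bonded to the methylene carbon C2 and a methoxymethyl group on N6. On the right-hand side stands one molecule, a ring of five atoms that runs C1, N4, O8, C2, N6 and back to C1, with no formal charges. The right-hand side has two bonds that the left-hand side has not: C1-N6 forms, and O8-C2 forms. C1-N4 drops to a single bond, and N6-C2 drops to a single bond. No pair of atoms bonded on the left-hand side is parted on the right-hand side. The changed group stands directly on C1 on both sides, and C1 is an atom whose bonds change: in the product it is the ring carbon between N4 and N6.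

Which member has the lower, that is the more negative, reaction energy is said only for differences above 1.0 kcal/mol; structures are not part of the comparison: reactants and products are those of B3LYP-D3(BJ)/def2-SVP, and so are the harmonic frequencies; either member's reaction energy is a difference between the separate, relaxed molecules of the two sides: right-hand side less left-hand side; only the kind of energy changes; level and medium stay B3LYP-D3(BJ)/def2-SVP and the gas phase; a molecule's zero-point-corrected energy takes in, beside the electronic energy, the energy that its harmonic vibrations keep at absolute zero.

The acetyl member's reaction energy in electronic energy amounts to -23.1 kcal/mol, the vinyl member's to -18.7 kcal/mol; the two differ by 4.4 kcal/mol, with the acetyl member the lower.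

The reaction energies in the zero-point-corrected energy are -19.3 kcal/mol (the acetyl member) and -14.7 kcal/mol (the vinyl member); the difference comes to 4.6 kcal/mol, and the lower value belongs to the acetyl member.

Run the vinyl member's reaction forwards and the acetyl member's backwards, on paper: the energy of that exchange is the vinyl member's reaction energy less the acetyl member's.

Between electronic energy and the zero-point-corrected energy the shifts in reaction energy are +3.8 kcal/mol for the acetyl member, +4.0 kcal/mol for the vinyl member; with its sign, the difference is +4.4 kcal/mol before and +4.6 kcal/mol after the change, 0.2 kcal/mol apart.

For this class the count runs over 30 pairs, which draw on 44 reactions: one reaction energy shifts by 4.3 kcal/mol and a pair's difference by 0.3 kcal/mol (median sizes); in eight pairs out of ten the difference changes by 0.4 kcal/mol at most; a lower member can be named in electronic energy in 23 pairs: in the zero-point-corrected energy the same member is lower in 21, the other in none, and the call is too close in 2; that count includes this pair.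

On a further pair from this class, the difference in electronic energy is kept as the estimate in the zero-point-corrected energy, with 0.4 kcal/mol either way covering eight cases out of ten; the ranking is kept in 21 of 23 ranked pairs; single reaction energies are shifted at least twice as much, 4.3 kcal/mol against 0.3 kcal/mol in the median; the accuracy of the harmonic treatment is not what these counts test.

This pair's own difference changes by 0.2 kcal/mol between the two settings, within the rule's 0.4 kcal/mol; the ranking is the same both times: the acetyl member lies lower in electronic energy and in the zero-point-corrected energy.

How often such an estimate holds was counted on some computed cases of the class; for further cases it may hold less often.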